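As drawn, `CC(=O)[C:8]1=[C:6](C)[C@@H:4]2CC[C@H:3]1[C:2]2=[O:5]>>CC(=O)[C:8]1=[CH:3]CC[CH:4]=[C:6]1C.[C-:2]#[O+:5]` places an acetyl group on C8 and a methyl group on C6, the two ends of the double bond that stands next to the bridgeheads C3 and C4. The carbonyl carbon C2, with its oxygen O5, bridges C3 and C4, and a two-carbon chain links the same two atoms. C4-C2 and C3-C2 break, C4-C6 and C8-C3 rise to double bonds, and C6-C8 drops to a single bond. The diene `CC(=O)C1=CCCC=C1C` is a six-membered ring, and the other product is carbon monoxide, `[C-]#[O+]`. The step drawn here, read from left to right, is a cheletropic loss of carbon monoxide from a cyclic ketone to a diene.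

From the structures alone, one would expect the new conjugation of the diene to help the transition state. The forecaster expected the acetyl group to extend that conjugation and to lower the barrier. Even so, the forecaster reasoned that two carbon-carbon sigma bonds would have to break largely at once. The forecaster argued that the pi bond gained in carbon monoxide and the new ring pi bond should outweigh the two sigma bonds lost. It concluded that the step should release energy.

For the energies that follow, unless something else is named, an energy here is an electronic energy at ωB97M-V/def2-TZVP on geometries from B3LYP-D3(BJ)/def2-SVP in the gas phase, and a barrier is counted from the reactant at its lowest located minimum. The calculation arrives at a barrier in electronic energy above the reactant at its lowest located minimum at ωB97M-V/def2-TZVP//B3LYP-D3(BJ)/def2-SVP in the gas phase that comes to 38.7 kcal/mol. The blind forecast of 28.0 kcal/mol for the barrier in electronic energy above the reactant at its lowest located minimum at ωB97M-V/def2-TZVP//B3LYP-D3(BJ)/def2-SVP in the gas phase came out 10.7 kcal/mol too low.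

This saddle point can be quoted in several kinds of energy. The first entry in the sequence is a barrier in electronic energy with zero-point energy above the reactant at its lowest located minimum at ωB97M-V/def2-TZVP//B3LYP-D3(BJ)/def2-SVP in the gas phase that comes to 36.3 kcal/mol. The enthalpy of activation is the heat taken up at constant pressure in passing from the reactant to the saddle point. Here the corresponding figure is a barrier in enthalpy above the reactant at its lowest located minimum at ωB97M-V/def2-TZVP//B3LYP-D3(BJ)/def2-SVP in the gas phase that comes to 36.7 kcal/mol. Next comes a barrier in free energy (harmonic, 1 atm) above the reactant at its lowest located minimum at ωB97M-V/def2-TZVP//B3LYP-D3(BJ)/def2-SVP in the gas phase that comes to 35.8 kcal/mol. With the low modes treated differently, the figure is a barrier in free energy (low modes after Grimme, 1 atm) above the reactant at its lowest located minimum at ωB97M-V/def2-TZVP//B3LYP-D3(BJ)/def2-SVP in the gas phase that comes to 36.0 kcal/mol. A change of standard state leads to a barrier in free energy (harmonic, 1 M) above the reactant at its lowest located minimum at ωB97M-V/def2-TZVP//B3LYP-D3(BJ)/def2-SVP in the gas phase that comes to 35.8 kcal/mol and, for the Grimme treatment, to a barrier in free energy (low modes after Grimme, 1 M) above the reactant at its lowest located minimum at ωB97M-V/def2-TZVP//B3LYP-D3(BJ)/def2-SVP in the gas phase that comes to 36.0 kcal/mol.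

The count can also begin elsewhere. The path itself offers a second zero, and from it the calculation reports a barrier in electronic energy above the minimum at the reactant end of the path at ωB97M-V/def2-TZVP//B3LYP-D3(BJ)/def2-SVP in the gas phase that comes to 38.7 kcal/mol.

The path ends at a reaction energy of 7.7 kcal/mol in electronic energy between the minima at the two ends of the path at ωB97M-V/def2-TZVP//B3LYP-D3(BJ)/def2-SVP in the gas phase. The same path yields a reaction energy of 10.7 kcal/mol in electronic energy between the minima at the two ends of the path at B3LYP-D3(BJ)/def2-SVP in the gas phase. The separated products show a reaction energy of 10.4 kcal/mol in electronic energy between the separate, relaxed molecules of the two sides at ωB97M-V/def2-TZVP//B3LYP-D3(BJ)/def2-SVP in the gas phase. The blind forecast of -14.0 kcal/mol for the reaction energy in electronic energy between the separate, relaxed molecules of the two sides at ωB97M-V/def2-TZVP//B3LYP-D3(BJ)/def2-SVP in the gas phase came out 24.4 kcal/mol too low.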